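In `CC/[C:2](C(=[OH+])[CH:9]=[CH2:7])=[CH:4]\Cl>>CC[C:2]1=C(O)[CH+:9][CH2:7][C@H:4]1Cl`, C4 carries a chlorine and one hydrogen, C7 is a terminal methylene end, C9 carries one hydrogen, and C2 carries the ethyl group. The step drawn here, read from left to right, is a Nazarov cyclisation.

The reactant is an open-chain cation. Its formal positive charge sits on an oxygen that bears one hydrogen and is double-bonded to an unlabelled carbon. That carbon is the hub of the molecule, with two arms leaving it. On one side stands C9, double-bonded to C7: a plain vinyl group. On the other side stands C2, double-bonded to C4, with the ethyl group on C2 and the chlorine on C4. The outer carbons of the two arms are C7 and C4, and each is separated from the hub by one atom.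

The new bond joins those two ends: C7-C4 forms. C7-C9 drops to a single bond. C2-C4 drops to a single bond as well. No bond breaks outright in the drawing.

What is new in the product is a five-membered carbocycle made of C2, C4, C7, C9 and the unlabelled carbon. C4 now bears the chlorine, one hydrogen and C7, and it is a stereocentre drawn with one configuration. C9 bears one hydrogen and the formal positive charge. The oxygen is now a neutral hydroxyl group on the unlabelled carbon, which is double-bonded to C2.

Electronic energies in the gas phase, barriers from the reactant at its lowest located minimum; both levels on geometries from B3LYP-D3(BJ)/def2-SVP. Between B3LYP/def2-SVP and B3LYP-D3(BJ)/def2-SVP this step's barrier moves by -1.0 kcal/mol: from 19.6 kcal/mol to 18.6 kcal/mol. In its class, 73 steps computed alike, the same change comes to -1.5 kcal/mol in the median and to between -2.3 kcal/mol and -0.6 kcal/mol in eight of ten: this step lies inside that span. A next step of this class computed alike: its barrier at B3LYP/def2-SVP plus the class's median, give or take 0.9 kcal/mol, is what to expect at B3LYP-D3(BJ)/def2-SVP: it held in eight of ten or more of these steps. For this step the sum is 18.1 kcal/mol and the barrier at B3LYP-D3(BJ)/def2-SVP 18.6 kcal/mol: 0.5 kcal/mol apart, within the allowance; taken as it is, the barrier at B3LYP/def2-SVP misses that at B3LYP-D3(BJ)/def2-SVP by 1.0 kcal/mol; this step is itself among the 73 steps counted.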